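`[c:9]1([CH:2]2[CH2:3][CH2:5][N:4]([C:1](C)(C)C)[CH2:7][CH2:8]2)[cH:6]c(c2c(n1)c(-c1c(cccc1Cl)Cl)[n+](cc2)[O-])-c1c(cc(cc1)F)Cl`

Reading from the halogenated phenyl ring at one end, the eye crosses the fused bicyclic aromatic core, which carries another halogenated phenyl ring and an oxidised ring nitrogen, and arrives at C9, whose bond to C2 joins the core to a piperidine ring. That ring runs C2-C3-C5-N4-C7-C8 and closes back on C2, and N4 carries a tert-butyl group through C1. What happens here is a piperidine ring moving out of its chair. In the chair, C9 on C2 is axial and C1 on N4 is equatorial. The path starts from this chair, which need not be the lower one. Geometries and energies are those of the neural network potential OrbMol v2.

The forecast began from the axial heteroaryl group at C9, which the forecaster judged to press on the axial hydrogens of C5 and C7 and to lift the starting chair, with relief available once the twist-boat splayed it outward. The tert-butyl group on N4 was seen as comfortable in its equatorial seat, and its size was thought to flatten the nitrogen a little and soften the ring. The nitrogen carried no axial hydrogen, which, in the forecaster's reckoning, removed some eclipsing cost as torsions passed through zero. An unsubstituted carbocycle served as the reference, and the forecaster reduced both its barrier and its end point for the ring heteroatom and for the released axial strain. The end point was cut further than the barrier, and the lost dispersion contact between the aryl group and the ring was allowed to offset a little of that. The forecaster therefore committed to a barrier somewhat under the carbocycle value and a twist-boat lying only a little above the start.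

The ring begins as a chair and ends as a twist-boat. The other chair lies beyond this step and was left out. In the chair the total of the bond angles around N4 is about 335°, at the top 338°, in the twist-boat about 340°. The potential aims to copy ωB97M-V/def2-TZVPD. C2-C9 turns as well on the way. Gas-phase electronic energy is meant, counted from the first minimum, except where stated. The step requires a barrier of 10.9 kcal/mol in electronic energy and a barrier of 10.9 kcal/mol in free energy at 298 K, Grimme's treatment of low modes. A single starting conformer stands behind the barrier. The twist-boat then needs 6.2 kcal/mol in electronic energy for the reverse step. Counted from the start, the final form is 4.7 kcal/mol higher in electronic energy. In free energy at 298 K, end minus start is 4.9 kcal/mol. The forecast of 8.8 kcal/mol for the barrier in electronic energy lay 2.1 kcal/mol too low. The guess of 3.5 kcal/mol for end minus start in electronic energy lay 1.2 kcal/mol too low.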